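Take a look at the step in front of you: `CC(C)(C)[C:10]1=[CH:6][C@H:7]2[C:11](C)=[CH:9][C@@H:8]1[C:4](=O)[O:3]2>>CC(C)(C)[c:10]1[cH:8][cH:9][c:11](C)[cH:7][cH:6]1.O=[C:4]=[O:3]`. The step drawn here, read from left to right, is a retro-Diels-Alder loss of carbon dioxide from the bicyclic adduct of a 2-pyrone and an alkyne. Which bonds have to be made and broken? You break two, C8-C4 and C7-O3, and you join no pair of atoms that stood apart in the reactant. What is that reactant? It is a bicycle: a six-membered carbon ring spanned by a two-atom ester bridge. The bridge runs from C8 through C4, which carries the carbonyl oxygen, to O3 and on to C7. C7 and C8 each carry one hydrogen. C8 is bonded to C10, which bears the tert-butyl group, and C7 is bonded to C11, which bears the methyl group. And what do you have on the product side? You have two molecules. One is carbon dioxide, made up of C4 and its two oxygens, and there O3-C4 rises to a double bond. The other is a benzene ring of the six ring carbons, with C10 and C11 opposite each other. In the reactant, C10-C6 and C9-C11 are the double bonds of the ring, and C8-C9, C8-C10, C11-C7 and C7-C6 are its single bonds; on the product side, all six are bonds of the benzene ring. A reaction energy is the difference between the separate, relaxed molecules of the two sides; one set of geometries, optimised at B3LYP-D3(BJ)/def2-SVP, serves both levels; the energies are electronic, in the gas phase. This step's reaction energy reads -42.2 kcal/mol at B3LYP-D3(BJ)/def2-SVP and -47.3 kcal/mol at B3LYP-D3(BJ)/def2-TZVP; the shift is -5.1 kcal/mol. Among the 367 steps counted for this class, the same change of level shifts the reaction energy by -5.2 kcal/mol in the median, by -6.1 kcal/mol to -4.8 kcal/mol in eight of ten; this step, one of those counted, lies inside that span. For a further step in this class, its reaction energy at B3LYP-D3(BJ)/def2-SVP less 5.2 kcal/mol stands for the one at B3LYP-D3(BJ)/def2-TZVP, usually to within 0.9 kcal/mol, that span's farthest reach from its median; that margin is on the change of level alone. For this step the rule yields -42.2 kcal/mol less 5.2 kcal/mol, that is -47.4 kcal/mol; at B3LYP-D3(BJ)/def2-TZVP the calculation gives -47.3 kcal/mol, 0.1 kcal/mol away, inside the margin.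

How often such an estimate holds was counted on some computed cases of the class; for further cases it may hold less often.

B3LYP-D3(BJ)/def2-TZVP puts this step's reaction energy too low: on the same geometries ωB97M-V/def2-TZVP gives -38.4 kcal/mol.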